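In `O=c1o[cH:3][cH:5][c:6](-c2ccccc2)[cH:2]1.Cl[C:1]#[CH:8]>>O=C1O[C@@H:3]2[CH:5]=[C:6](c3ccccc3)[C@H:2]1[CH:8]=[C:1]2Cl`, the bonds to be made are C2-C8 and C3-C1, and no link between two atoms is lost. As drawn, from left to right, this step is a Diels-Alder reaction of a 2-pyrone with an alkyne. The pyrone is a six-membered ring of five carbons and one oxygen, with a carbonyl group on a carbon next to the ring oxygen. Its reacting atoms are the ring carbons C2 and C3. C3 carries one hydrogen and is bonded to the ring oxygen. C2 carries one hydrogen and is bonded to the carbonyl carbon. Between them lie C5, which carries one hydrogen, and C6, which carries the phenyl group. The partner is a two-carbon alkyne with chlorine on C1 and hydrogen on C8. Its hydrogen-bearing end, C8, joins C2, and its chlorine-bearing end, C1, joins C3. The product is a bridged bicyclic lactone with C2 and C3 as bridgeheads, each bearing one hydrogen and each drawn with a defined configuration. Three bridges link them: the carbonyl carbon with the ring oxygen, the pair C5 and C6, and the pair C8 and C1. C2-C6 drops to a single bond, C5-C3 drops to a single bond, and C6-C5 rises to a double bond. The triple bond C8-C1 of the alkyne becomes the double bond of the new bridge. The phenyl-bearing C6 stands next to bridgehead C2, and the chlorine-bearing C1 stands next to bridgehead C3. Reaction energies are differences between the separate, relaxed molecules of the two sides; the energies are electronic, in the gas phase; one set of geometries, optimised at B3LYP-D3(BJ)/def2-SVP, serves both levels. For this step the calculation gives a reaction energy of -36.2 kcal/mol at B3LYP/def2-SVP and of -44.0 kcal/mol at B3LYP-D3(BJ)/def2-SVP, a shift of -7.8 kcal/mol. Over 389 counted steps of this class, the median shift is -9.0 kcal/mol, with eight of ten between -10.6 kcal/mol and -7.8 kcal/mol; this step is among those counted and lies at the upper end of that span. For a further step in this class, its reaction energy at B3LYP/def2-SVP less 9.0 kcal/mol stands for the one at B3LYP-D3(BJ)/def2-SVP, usually to within 1.6 kcal/mol, that span's farthest reach from its median; what the margin covers is the shift's spread among the counted steps, not the error of either level. For this step the rule yields -36.2 kcal/mol less 9.0 kcal/mol, that is -45.2 kcal/mol; the calculation at B3LYP-D3(BJ)/def2-SVP has -44.0 kcal/mol, a gap of 1.2 kcal/mol, inside the margin.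

How often such an estimate holds was counted on some computed cases of the class; for further cases it may hold less often.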